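In `CC(C)[C:4](=[CH2:2])[N-:1][N+:5]#[C:3]C>>CC(C)[C:4]1=[N:1][N:5]=[C:3](C)[CH2:2]1` one bond has to be made, C3-C2, and none has to be broken outright; three other bonds change their drawn order. The step drawn here, read from left to right, is a 1,5-electrocyclisation of an N-vinyl nitrile imine.

The reactant is an open chain of five reacting atoms, with C2 at one end and C3 at the other. C2 is a methylene carbon bearing two hydrogens, and it is double-bonded to C4. C4 carries the isopropyl group and is joined by a single bond to N1. N1 bears the formal negative charge and is bonded to N5. N5 bears the formal positive charge and is triple-bonded to C3, and C3 carries a methyl group. The two ends of the chain, C2 and C3, are unbonded in the reactant.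

C3-C2 is the new bond, and it joins those two ends. C4-C2 drops to a single bond. N1-C4 rises to a double bond. C3-N5 goes from a triple bond to a double bond as drawn. N1-N5 is drawn as a single bond on both sides. No atom leaves and no hydrogen shifts, and the methyl and isopropyl groups keep their places on C3 and C4.

The product is an uncharged five-membered ring of three carbons and two nitrogens, with C2 as its methylene carbon. The two formal charges of the reactant are gone.

Gas phase, electronic energies, barriers from the reactant at its lowest located minimum; the geometries come from B3LYP-D3(BJ)/def2-SVP. At B3LYP/def2-SVP this step's barrier is 19.2 kcal/mol, at B3LYP-D3(BJ)/def2-SVP 18.0 kcal/mol: a move by -1.2 kcal/mol. Its class, 100 steps computed alike, has a median of -1.5 kcal/mol for that change, with eight of ten from -2.0 kcal/mol to -0.7 kcal/mol: this step lies inside that span. In eight of ten or more of these steps the class's median, added to the barrier at B3LYP/def2-SVP, gave the barrier at B3LYP-D3(BJ)/def2-SVP to within 0.8 kcal/mol: on a next step of the class computed alike allow for that much. For this step the sum is 17.7 kcal/mol and the barrier at B3LYP-D3(BJ)/def2-SVP 18.0 kcal/mol: 0.3 kcal/mol apart, within the allowance; with nothing added the two barriers lie 1.2 kcal/mol apart; this step is one of the 100 steps counted.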